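In `C[NH:3][C:6](=O)[O:8][CH2:2]C>>C[NH:3][CH2:2]C.O=[C:6]=[O:8]`, N3 carries a methyl group and a hydrogen, C2 is the methylene end of an ethyl group, C6 is a carbonyl carbon with an unlabelled oxygen doubly bonded to it, and O8 bridges C6 and C2. In this step a carbon-nitrogen bond forms, a carbon-nitrogen bond breaks, a carbon-oxygen bond breaks and a carbon-oxygen single bond becomes a double bond; the steps of its class, steps that start from one molecule, taken from two public data sets and computed anew, all share this pattern of bonds between the same elements. The class takes in which changing bonds share an atom and leaves out all else in a structure; in size the members go up to 10 non-hydrogen atoms. The reactant is ethyl methylcarbamate, a single neutral molecule with C6 as the central carbon of the carbamate group, bonded to N3 on one side and to O8 on the other. Note to self on the bonds: C2-O8 breaks, which takes the ethyl group off O8. C6-N3 breaks as well, which takes the nitrogen off the carbonyl carbon. C2-N3 is the new bond, joining the methylene end of the ethyl group to the nitrogen. C6-O8 rises to a double bond. At the saddle point C2, N3, C6 and O8 form a ring of four atoms. Two molecules come out of the one: ethylmethylamine, where N3 now bears an ethyl group through C2, and carbon dioxide, where C6 now bears two oxygens, O8 and the unlabelled one, each by a double bond. Geometries from B3LYP-D3(BJ)/def2-SVP; on them electronic energies in the gas phase, barriers from the minimum at the reactant end of the path. This step's barrier reads 71.8 kcal/mol at M06-2X/def2-TZVP and 67.5 kcal/mol at ωB97M-V/def2-TZVP, a move by -4.3 kcal/mol. Of its class 128 steps are computed alike: for them that move has a median of -2.5 kcal/mol, and eight of ten lie between -3.8 kcal/mol and -1.5 kcal/mol: this step lies under the lower end of that span. Add the class's median to a barrier at M06-2X/def2-TZVP: in eight of ten or more of these steps the sum lay within 1.3 kcal/mol of the barrier at ωB97M-V/def2-TZVP; on a next step of the class allow for as much. If nothing is added, this step's barrier at M06-2X/def2-TZVP is 4.3 kcal/mol off the one at ωB97M-V/def2-TZVP; the class's median added gives a sum of 69.3 kcal/mol, 1.8 kcal/mol away: outside the allowance. This step is itself among the 128 steps counted.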